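`[Rh+2:2]<-1<-2<-3<-4(<-[c]5([c]4([c]3(C)[c]2([c-]51C)C)C)C)([O:3]C(C(C)(C)C)=[O:1])<-[n:4]1cc(ccc1-c1nc(s[cH:5]1)Nc1ncc(cc1)Cl)C(F)(F)F`

The frame around the metal survives the step: N4 of the pyridine stays on Rh2, O3 stays on Rh2, and the ring carrying five methyl groups stays in place, as do the trifluoromethyl group on the pyridine and the amino bridge from the thiazole to the chloropyridine. The step itself reads `[Rh+2:2]<-1<-2<-3<-4(<-[c]5([c]4([c]3(C)[c]2([c-]51C)C)C)C)([O:3]C(C(C)(C)C)=[O:1])<-[n:4]1cc(ccc1-c1nc(s[cH:5]1)Nc1ncc(cc1)Cl)C(F)(F)F>>[Rh+2:2]<-1<-2<-3<-4<-5(<-[O:3]=C([OH:1])C(C)(C)C)([c:5]6c(nc(Nc7ccc(Cl)cn7)s6)-c6[n:4]5cc(cc6)C(F)(F)F)<-[c]5([c]4(C)[c]1([c]3(C)[c-]25C)C)C`. What happens here is a carbon-hydrogen cleavage at rhodium in which a bound carboxylate takes the hydrogen. By the drawing, Rh2-C5 and H5-O1 form, and C5-H5 breaks. Both energies and geometries were taken from a neural network potential, OrbMol v2. At the start Rh2 holds pentamethylcyclopentadienyl and pivalate. C5 is the thiazole carbon beside sulfur, and its ring neighbour carries the pyridine, with Rh2, N4, C5 and the two carbons between them closing a five-membered ring at the end. At the start C5 is within reach of Rh2, a contact that is not drawn. The start is the form with one arm of the carboxylate free, and the cost of reaching it from the chelate is not counted. The complex carries one positive charge overall, with no counterion. The other steps of the cycle were left out.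

A blind forecaster saw a note on the starting form, the drawing and the kind of step, and no number. It judged the start well advanced, with N4 holding the substrate and C5 touching Rh2, and reckoned that only a short proton transfer from C5 to the free oxygen O1 remained, through a six-membered arrangement with O3 still on rhodium. It looked for a low barrier, since sulfur made the position at C5 fairly acidic, the trifluoromethyl group weakened the pyridine as a donor and left the cationic metal hungrier for electrons, and the electron-rich pivalate made a good internal base with its tert-butyl group away from the changing bonds. Against this it set the electron-rich methylated ring, which softened the metal, and some strain in the forming five-membered chelate. For the end it foresaw moderate exothermicity, drawn from the strong metal to heteroaryl bond, a planar chelate and the strong oxygen-hydrogen bond, with the neutral acid staying on the metal through O3. At the saddle point it pictured Rh2-C5 as nearly formed and C5-H5 as substantially stretched, with the proton roughly midway but slightly closer to carbon.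

Now for the calculation. OrbMol v2 aims to copy ωB97M-V/def2-TZVPD; a small network taught at that level on similar steps corrected the electronic energies. The electronic energies hold no zero-point energy, and a hydrogen moves in this step. The scale is gas-phase electronic energy, from the first minimum. This step has a barrier that comes to 7.4 kcal/mol. A single starting conformer underlies the barrier. The forecast of 9.0 kcal/mol for the barrier was 1.6 kcal/mol too high. Counted from the start, the final form is 5.9 kcal/mol lower. On end minus start the forecaster said -8.0 kcal/mol, which is 2.1 kcal/mol too low.

The geometry of the saddle point answers the second half of the question. Rh2-C5 measures 2.20 Å at the saddle point, against 2.39 Å at the start and 2.04 Å at the end. For Rh2-C5 at the transition state the guess stood at 2.14 Å, 0.06 Å too short. C5-H5 goes from 1.08 Å at the start to 1.31 Å at the saddle. For C5-H5 in the transition state the forecast came to 1.36 Å, 0.05 Å too long. The oxygen side of the transfer completes the picture. H5-O1 is 1.30 Å at the saddle and 0.98 Å at the end. At the saddle point the angle C5-H5-O1 comes to 173°. The bonds that stay on the metal give the last entries. Rh2-N4 moves from 2.13 Å at the start to 2.12 Å at the saddle point and to 2.12 Å at the end. Rh2-O3 passes from 2.05 Å at the start to 2.09 Å in the transition structure and to 2.18 Å at the end. At the saddle point the angle N4-Rh2-C5 is 77°, at the end 78°, and the angle O3-Rh2-C5 is 96° at the saddle.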